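Six carbons make up the ring in which the bonds change, and the drawing of the step names them: `CS(=O)(=O)[C:9]([CH:5]=[CH2:6])=[CH2:8].C[C:3](C)=[CH:1][N+](=O)[O-]>>CS(=O)(=O)[C:9]1=[CH:5][CH2:6][C@H:1]([N+](=O)[O-])[C:3](C)(C)[CH2:8]1`. The step drawn here, read from left to right, is a Diels-Alder reaction. Trace the ring by its labels. C6, C5, C9 and C8 belong to `[CH2:6]=[CH:5][C:9](=[CH2:8])S(C)(=O)=O`, with the methanesulfonyl group on C9; C1 and C3 belong to `C[C:3](C)=[CH:1][N+](=O)[O-]`, with the nitro group on C1 and two methyl groups on C3. C6-C1 forms and C8-C3 forms. C5-C9 rises to a double bond. C6-C5 drops to a single bond, C9-C8 drops to a single bond, and C1-C3 drops to a single bond. The transition state is endo, with the nitro group as the reference group.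

A sceptic stops here and asks what "the barrier" of this saddle point is meant to be. What kind of energy is it? Counted from which zero, at which level, in which medium? Each of these has to be named before a value carries any meaning. The convention comes first: the level is ωB97M-V/def2-TZVP//B3LYP-D3(BJ)/def2-SVP in the gas phase, the energies are given in electronic energy and a barrier is counted from the separated molecules, unless something else is named. This saddle point has a barrier that comes to 19.3 kcal/mol in electronic energy above the separated molecules at ωB97M-V/def2-TZVP//B3LYP-D3(BJ)/def2-SVP in the gas phase.

Does that value stay put when the energy is taken at other levels on the same geometries? Level after level on the same structures (the saddle point and the minima on both sides, from B3LYP-D3(BJ)/def2-SVP), the barrier in electronic energy above the separated molecules in the gas phase reads 12.2 kcal/mol at B3LYP-D3(BJ)/def2-SVP, 18.7 kcal/mol at M06-2X/def2-TZVP, 14.7 kcal/mol at PBE0-D3(BJ)/def2-TZVP and 19.3 kcal/mol at ωB97M-V/def2-TZVP. What separates each of the other levels from the level of the geometries? From B3LYP-D3(BJ)/def2-SVP to M06-2X/def2-TZVP//B3LYP-D3(BJ)/def2-SVP the barrier, counted from the separated molecules, rises by 6.5 kcal/mol; both barriers are in electronic energy in the gas phase. Next to it, from B3LYP-D3(BJ)/def2-SVP to PBE0-D3(BJ)/def2-TZVP//B3LYP-D3(BJ)/def2-SVP the barrier, counted from the separated molecules, rises by 2.5 kcal/mol; both barriers are in electronic energy in the gas phase.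

What happens once a continuum medium surrounds the molecules? Going from the gas phase to a conductor-like polarizable continuum model of acetonitrile at B3LYP-D3(BJ)/def2-SVP, in electronic energy, moves the barrier, counted from the separated molecules, by 0.7 kcal/mol: the two values count as about the same. Changing the model, going from the gas phase to the SMD (solvation model based on density) continuum model of acetonitrile at B3LYP-D3(BJ)/def2-SVP, in electronic energy, moves the barrier, counted from the separated molecules, by 0.1 kcal/mol: the two values count as about the same. Turning to the other solvent, going from the gas phase to a conductor-like polarizable continuum model of toluene at B3LYP-D3(BJ)/def2-SVP, in electronic energy, moves the barrier, counted from the separated molecules, by 0.3 kcal/mol: the two values count as about the same. And with its second model, going from the gas phase to the SMD (solvation model based on density) continuum model of toluene at B3LYP-D3(BJ)/def2-SVP, in electronic energy, moves the barrier, counted from the separated molecules, by 0.9 kcal/mol: the two values count as about the same.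

The step leads to `C[C:3]1(C)[CH2:8][C:9](S(C)(=O)=O)=[CH:5][CH2:6][C@@H:1]1[N+](=O)[O-]`, a six-membered ring that keeps the nitro group on C1 and the methanesulfonyl group on C9. What energy lies between the two ends of the path? The step has a reaction energy of -29.8 kcal/mol in electronic energy between the minima at the two ends of the path at B3LYP-D3(BJ)/def2-SVP in the gas phase. The path shows a reaction energy of -36.3 kcal/mol in electronic energy between the minima at the two ends of the path at ωB97M-V/def2-TZVP//B3LYP-D3(BJ)/def2-SVP in the gas phase.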